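Which bonds have to be made and broken in `COC(=O)[CH:2]=[N+:6]=[N-:9].CCN(C)[C:1]#[N:4]>>CCN(C)[C:1]1=[N:4][N:9]=[N:6][C@@H:2]1C(=O)OC`, and what does the calculation give for its barrier?

The step drawn here, read from left to right, is a 1,3-dipolar cycloaddition of a diazo compound to a nitrile.

Two bonds have to be made: C2-C1 and N9-N4. Every atom keeps the neighbours it had, so nothing breaks outright. C2-N6 drops to a single bond. C1-N4, a triple bond in the nitrile, becomes a double bond. N6-N9 is drawn as a double bond on both sides of the arrow.

Now take the molecules one at a time. The diazo compound `COC(=O)[CH:2]=[N+:6]=[N-:9]` brings a chain of three reacting atoms: C2, N6 and N9. C2 carries one hydrogen and a methyl ester group, attached through the carbonyl carbon, and it is doubly bonded to N6. N6 bears the formal positive charge, and N9, the terminal atom, bears the formal negative charge.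

The nitrile `CCN(C)[C:1]#[N:4]` brings two reacting atoms, C1 and N4. C1 carries an amino nitrogen with one methyl and one ethyl group on it, and N4 is the terminal atom, with nothing else attached.

The two ends of the chain meet the two ends of the triple bond: C2 joins C1, and N9 joins N4. At the saddle point the reacting atoms form a ring of five atoms.

The product `CCN(C)[C:1]1=[N:4][N:9]=[N:6][C@@H:2]1C(=O)OC` has a new five-membered ring of C1, N4, N9, N6 and C2, and the formal charges are gone. C1 keeps its amino nitrogen, and C2 is now a stereocentre bearing its hydrogen and the ester group.

The geometries come from B3LYP-D3(BJ)/def2-SVP; the barriers, electronic energies in the gas phase, count from the separated molecules. At B3LYP/def2-SVP this step's barrier is 27.9 kcal/mol, at B3LYP-D3(BJ)/def2-SVP 20.4 kcal/mol: a move by -7.5 kcal/mol. The 51 steps of its class computed alike show -6.7 kcal/mol in the median for that change, eight of ten between -8.7 kcal/mol and -5.2 kcal/mol: this step lies inside that span. In eight of ten or more of these steps the class's median, added to the barrier at B3LYP/def2-SVP, gave the barrier at B3LYP-D3(BJ)/def2-SVP to within 2.0 kcal/mol: on a next step of the class computed alike allow for that much. This step's own sum, 21.2 kcal/mol, misses its barrier at B3LYP-D3(BJ)/def2-SVP by 0.8 kcal/mol: within the allowance; without the median added the miss is 7.5 kcal/mol; this step is one of the 51 steps counted.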